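What can be trusted before any calculation? Only the drawing, and the drawing says a good deal. The starting molecule is `CO[C:9](=[CH2:4])[O:2][CH2:6]/[CH:1]=[CH:8]/c1cc(F)cc(F)c1`. C9 carries a methoxy group, the oxygen O2 and a double bond to the methylene end C4. O2 is joined in turn to the methylene carbon C6. C6 is joined to C1, and C1 is double-bonded to C8. C8 carries one hydrogen and the aryl ring with its two fluorines. C4 bears hydrogens and nothing else. Of the two end carbons, C4 and C8, C8 alone bears the aryl ring.

What has to change? The reaction as drawn is `CO[C:9](=[CH2:4])[O:2][CH2:6]/[CH:1]=[CH:8]/c1cc(F)cc(F)c1>>CO[C:9]([CH2:4][C@H:8](c1cc(F)cc(F)c1)[CH:1]=[CH2:6])=[O:2]`. C4-C8 forms and O2-C6 breaks. C9-O2 rises to a double bond and C4-C9 drops to a single bond. C6-C1 rises to a double bond and C1-C8 drops to a single bond. What comes out is a methyl ester whose chain carries, on C8, the aryl ring and a vinyl group.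

Is there a fork at all, if both paths make and break the same bonds? There is, and it lies in the shape. The reacting atoms C4, C9, O2, C6, C1 and C8 form a ring of six atoms at the transition state, and that ring can lie roughly as in the chair form of cyclohexane or roughly as in its boat form. The two paths go by those names. As drawn, the chair path ends at `C=C[C@H](CC(=O)OC)c1cc(F)cc(F)c1` and the boat path at `C=C[C@@H](CC(=O)OC)c1cc(F)cc(F)c1`. These are mirror images, and the hand drawn at C8 is arbitrary: the reactant is achiral, so each path gives both.

What could one say from the structures alone? The forecaster reasoned that a boat would stack the two allylic fragments and eclipse them along the forming and breaking bonds. It reasoned that a chair would keep the fragments staggered, with the difluorophenyl group on C8 pseudo-equatorial. The forecaster expected that the chair path would have the lower barrier. The forecaster also guessed a definite size for the gap between the two barriers.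

The setting, unless another is named: electronic energy, ωB97M-V/def2-TZVP//B3LYP-D3(BJ)/def2-SVP, the gas phase, with a barrier measured from the reactant at its lowest located minimum. Take the order of the two paths: the blind forecast that the chair path would have the lower barrier holds: the barrier in electronic energy above the reactant at its lowest located minimum at ωB97M-V/def2-TZVP//B3LYP-D3(BJ)/def2-SVP in the gas phase on the chair path, 25.0 kcal/mol, is lower than that on the boat path, 26.4 kcal/mol. Next, the size of the gap. The blind forecast of 5.5 kcal/mol for the gap by which the chair path would lie below the other, both barriers taken in electronic energy above the reactant at its lowest located minimum at ωB97M-V/def2-TZVP//B3LYP-D3(BJ)/def2-SVP in the gas phase, came out 4.1 kcal/mol too large. In the calculation, the chair path is favoured over the boat path, of the paths computed, and the barrier in electronic energy above the reactant at its lowest located minimum at ωB97M-V/def2-TZVP//B3LYP-D3(BJ)/def2-SVP in the gas phase of the chair path lies 1.4 kcal/mol below that of the boat path.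

Where does a sceptic look for that gap? Does it already show at the product end of the paths? The reaction energy in electronic energy between the reactant and the product, each at its lowest located minimum at ωB97M-V/def2-TZVP//B3LYP-D3(BJ)/def2-SVP in the gas phase on the boat path, -32.0 kcal/mol, and that on the chair path, -32.1 kcal/mol, are about the same. The slight difference between them can only come from the conformers computed.

Next come the transition states themselves. How far has each one come along its path? The bond orders are of Wiberg's kind, in the IAO basis, at B3LYP-D3(BJ)/def2-SVP. The transition state is early in both paths. And the shares of change in the two bonds that the drawing singled out? The two paths are about the same in the mean share of their change in bond order that the two forming and breaking bonds have made, the share of its change in bond order that C4-C8 has made and the share of its change in bond order that O2-C6 has made, all at the transition state.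

What, then, differs between the two saddle points? Take each in turn and ask which of the two drawn bonds has moved on. At the chair transition state, O2-C6 is further along than C4-C8. At the boat transition state, C4-C8 is less advanced than O2-C6. How evenly do the two bonds change on each path? The synchronicity at the boat transition state, 0.58, is smaller than that at the chair transition state, 0.64.

One last check: do the barriers depend on the level? The chair path has a barrier of 19.8 kcal/mol in electronic energy above the reactant at its lowest located minimum at B3LYP-D3(BJ)/def2-SVP in the gas phase on the chair path. The boat path has a barrier of 20.8 kcal/mol in electronic energy above the reactant at its lowest located minimum at B3LYP-D3(BJ)/def2-SVP in the gas phase on the boat path.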